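The reaction as drawn is `Fc1ccccc1[C:5]#[N+:9][CH2-:7].Fc1cc(F)cc([C:1]#[N:4])c1>>Fc1cc(F)cc([C:1]2=[N:4][CH2:7][N:9]=[C:5]2c2ccccc2F)c1`. In one molecule, C5 bears a phenyl ring with a fluorine on the ring carbon beside the point of attachment. C5 is triply bonded to N9, which has the formal positive charge, and N9 is joined to C7, a methylene end with the formal negative charge. In the other molecule, the cyano group, C1 triply bonded to N4, stands on a phenyl ring with two fluorine atoms, both meta to that group.

The drawn product carries a five-membered ring with two nitrogen atoms. Within it, two bonds form: C5-C1 and C7-N4. The methylene group now stands between N4 and N9, and the two aryl rings remain on C5 and C1.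

The step drawn here, read from left to right, is a 1,3-dipolar cycloaddition of a nitrile ylide to a cyano group.

How high is the saddle point of this step above the two separated molecules? Energies are given in electronic energy at ωB97M-V/def2-TZVP//B3LYP-D3(BJ)/def2-SVP in the gas phase and a barrier is counted from the separated molecules, unless something else is named. For this step, the calculation arrives at a barrier of 6.4 kcal/mol at ωB97M-V/def2-TZVP//B3LYP-D3(BJ)/def2-SVP in the gas phase, in electronic energy, above the separated molecules.

Does that figure stay put when the geometries stay the same and only the method of the energy changes? On the geometries optimised at B3LYP-D3(BJ)/def2-SVP, the saddle point's and those of the minima on both sides, the barrier in electronic energy above the separated molecules in the gas phase comes to 3.0 kcal/mol at B3LYP-D3(BJ)/def2-SVP, 5.1 kcal/mol at B3LYP-D3(BJ)/def2-TZVP, 7.8 kcal/mol at M06-2X/def2-TZVP, 3.8 kcal/mol at PBE0-D3(BJ)/def2-TZVP and 6.4 kcal/mol at ωB97M-V/def2-TZVP.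

How far does each of these stand from the value on the geometries' own level? The first comparison keeps the functional: from B3LYP-D3(BJ)/def2-SVP to B3LYP-D3(BJ)/def2-TZVP//B3LYP-D3(BJ)/def2-SVP the barrier, counted from the separated molecules, rises by 2.1 kcal/mol; both barriers are in electronic energy in the gas phase. The second changes the functional as well: from B3LYP-D3(BJ)/def2-SVP to M06-2X/def2-TZVP//B3LYP-D3(BJ)/def2-SVP the barrier, counted from the separated molecules, rises by 4.8 kcal/mol; both barriers are in electronic energy in the gas phase. The third also changes it: from B3LYP-D3(BJ)/def2-SVP to PBE0-D3(BJ)/def2-TZVP//B3LYP-D3(BJ)/def2-SVP the barrier, counted from the separated molecules, moves by 0.8 kcal/mol: the two values count as about the same; both barriers are in electronic energy in the gas phase.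

That leaves the far end of the path, with the five-membered ring closed. What energy separates the minima on either side of the saddle point?

The step shows a reaction energy of -48.8 kcal/mol at B3LYP-D3(BJ)/def2-SVP in the gas phase, in electronic energy, between the minima at the two ends of the path.

It shows a reaction energy of -55.3 kcal/mol at ωB97M-V/def2-TZVP//B3LYP-D3(BJ)/def2-SVP in the gas phase, in electronic energy, between the minima at the two ends of the path.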